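Here is the step on the board, and you start with what is drawn around its reacting atoms: `COC(=O)Cc1ccc(-[c:5]2[n:9][n:1][n:7](C)[n:6]2)o1>>COC(=O)Cc1ccc([C:5]#[N+:6][N-:7]C)o1.[N:9]#[N:1]`. The step drawn here, read from left to right, is a loss of dinitrogen from a 2-substituted tetrazole to a nitrile imine. What sits on the ring carbon? C5 carries a furan ring, bonded through one of the carbons next to the furan oxygen, and the other carbon next to that oxygen carries a methylene group that leads on to a methyl ester. What sits on the ring nitrogens? N7 carries a methyl group, and N1, N6 and N9 carry nothing beyond their ring neighbours. The tetrazole ring has five atoms, four nitrogens and one carbon. Walk round it once: C5 is bonded to N9, N9 to N1, N1 to N7, N7 to N6, and N6 back to C5. Which bonds go? Two bonds break, C5-N9 and N7-N1, and the ring opens with N1 and N9 leaving as a pair. What do you get on the right? You get two molecules. The small one is dinitrogen, `[N:9]#[N:1]`, with N1 and N9 joined by a triple bond. The large one is the nitrile imine `C[N-:7][N+:6]#[C:5]c1ccc(CC(=O)OC)o1`, where the furan carbon is bonded to C5, C5 to N6 by a triple bond, and N6 to N7 by a single bond, in an open chain. Is any bond new between atoms that were apart? No: N1 and N9 were ring neighbours, and so were C5 and N6, and N6 and N7. What about formal charges? The tetrazole is drawn uncharged, while on the right N6 bears a formal positive charge and N7, still holding its methyl group, a formal negative one. Each reaction energy is taken between the separate, relaxed molecules of the two sides; the energies are electronic, in the gas phase; one set of geometries, optimised at B3LYP-D3(BJ)/def2-SVP, serves both levels. At M06-2X/def2-TZVP this step's reaction energy is 21.9 kcal/mol; at ωB97M-V/def2-TZVP it is 24.9 kcal/mol: a shift of +3.0 kcal/mol. For this class (274 counted steps), the same change of level shifts the reaction energy by +3.6 kcal/mol in the median, by +3.0 kcal/mol to +5.4 kcal/mol in eight of ten; this step, one of those counted, lies at the lower end of that span. As to a further step of the class, the class's rule gives that step's reaction energy at ωB97M-V/def2-TZVP as the one at M06-2X/def2-TZVP plus 3.6 kcal/mol, allowing 1.8 kcal/mol, that span's farthest reach from its median; that margin is on the change of level alone. For this step the rule yields 21.9 kcal/mol plus 3.6 kcal/mol, that is 25.5 kcal/mol, against 24.9 kcal/mol at ωB97M-V/def2-TZVP; the two values lie 0.6 kcal/mol apart, inside the margin.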